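Student: Which bonds change in `N#Cc1ccc([S@:3]([CH2:5][CH:4]=[CH2:1])=[O:9])cc1>>N#Cc1ccc([S:3][O:9][CH2:1][CH:4]=[CH2:5])cc1`, and how high is the barrier of this step?

Tutor: Start at S3 in `[CH2:1]=[CH:4][CH2:5][S@:3](=[O:9])c1ccc(C#N)cc1`. It is drawn as a stereocentre and bears three groups: O9 through a double bond, a para-cyanophenyl ring, and the allyl chain, joined through its methylene carbon C5. Next to C5 stands C4, which bears one hydrogen and is doubly bonded to the terminal methylene carbon C1.

The step drawn here, read from left to right, is a [2,3]-sigmatropic rearrangement of an allylic sulfoxide or selenoxide (the Mislow-Evans type).

The product `[CH2:5]=[CH:4][CH2:1][O:9][S:3]c1ccc(C#N)cc1` is a sulfenate ester. The new bond is C1-O9, which joins the oxygen on sulfur to the terminal carbon of the allyl chain, and C5-S3 breaks. In the product S3 has two neighbours, the aryl ring and O9, and S3-O9 drops to a single bond. C4-C5 rises to a double bond and C1-C4 drops to a single bond, which makes C5 the terminal methylene carbon and C1 the methylene carbon on oxygen. At the saddle point the reacting atoms S3, O9, C1, C4 and C5 form a ring of five atoms.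

The level is B3LYP-D3(BJ)/def2-SVP throughout, and the kind of energy is electronic; no structure was relaxed in a solvent model: each such model acts on the gas-phase geometries as they are; the zero of every barrier is the reactant at its lowest located minimum. From the gas phase to a conductor-like polarizable continuum model of acetonitrile this step's barrier goes from 10.7 kcal/mol to 13.2 kcal/mol: a change of +2.5 kcal/mol. With 157 steps of this class counted, the barrier shifts by a median of +2.8 kcal/mol, in eight of ten steps by +1.9 kcal/mol to +3.4 kcal/mol; this step belongs to those counted and lies within that span. With a further step of the class in view, its barrier in the gas phase plus 2.8 kcal/mol stands for the one in the conductor-like model of acetonitrile, in most cases within 0.9 kcal/mol, the span's greatest distance from the median; no error of a continuum model is in that margin, only the spread of the shift. Taking this step as the case, 10.7 kcal/mol plus 2.8 kcal/mol is 13.5 kcal/mol; in the conductor-like model of acetonitrile the calculation finds 13.2 kcal/mol; the two lie 0.3 kcal/mol apart, inside the margin; without the 2.8 kcal/mol of the rule the gap is 2.5 kcal/mol.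

How often such an estimate holds was counted on some computed cases of the class; for further cases it may hold less often.

This step's gas-phase barrier is better taken from ωB97M-V/def2-TZVP, which on the same geometries gives 23.0 kcal/mol.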